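Read from `C[C:6]1=[N+:5]([O-:1])CCC1.C[N:2]=[CH2:4]>>C[C@:6]12CCC[N:5]1[O:1][CH2:4][N:2]2C`, C6 carries a methyl group and a ring methylene, N5 carries O1 and a ring methylene, N2 carries a methyl group, and C4 is a methylene end.

The step drawn here, read from left to right, is a 1,3-dipolar cycloaddition of a nitrone to an imine.

What is each molecule? On the left stands a ring of five atoms, made up of C6, N5 and three methylene groups, with C6 double-bonded to N5. N5 bears a formal positive charge and O1 a formal negative one. Beside it stands an open-chain imine, with N2 double-bonded to C4. On the right stands one neutral molecule with two rings of five atoms that share the bond between C6 and N5.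

Which bonds are new, and which are gone? C6-N2 forms and O1-C4 forms, and the new ring runs through C6, N5, O1, C4 and N2. C6-N5 drops to a single bond, and N2-C4 drops to a single bond. The double bonds of both molecules on the left are gone.

What stands at the reacting atoms on the right? C6 bears a methyl group, a ring methylene, N5 and N2, and it is drawn as a stereocentre. C4 is a methylene between O1 and N2, and N2 also bears a methyl group.

A reaction energy is the difference between the separate, relaxed molecules of the two sides; both levels are run on one set of geometries, from B3LYP-D3(BJ)/def2-SVP; electronic energies in the gas phase are used throughout.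

The reaction energy of this step is -18.0 kcal/mol at B3LYP-D3(BJ)/def2-SVP, -10.5 kcal/mol at B3LYP-D3(BJ)/def2-TZVP: the reaction energy shifts by +7.5 kcal/mol.

For this class (73 counted steps), the shift has a median of +7.7 kcal/mol, eight of ten from +6.9 kcal/mol to +9.6 kcal/mol; this step is among those counted and lies inside that span.

For a further step of this class, the estimate of the reaction energy at B3LYP-D3(BJ)/def2-TZVP is the value at B3LYP-D3(BJ)/def2-SVP plus 7.7 kcal/mol; 1.9 kcal/mol is the margin, that span's farthest reach from its median; the margin is on the shift between the two levels alone, not on how accurate either level is.

Worked on this step, -18.0 kcal/mol plus 7.7 kcal/mol makes -10.3 kcal/mol, against -10.5 kcal/mol at B3LYP-D3(BJ)/def2-TZVP, 0.2 kcal/mol away, inside the margin. This step's reaction energy is better taken from ωB97M-V/def2-TZVP, which on the same geometries gives -22.3 kcal/mol.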